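`c1ccc(O[C:2](/[CH:6]=[CH:9]\[CH:4]=[CH2:8])=[CH2:7])cc1>>c1ccc(O[C:2]2=[CH:6][CH:9]=[CH:4][CH2:8][CH2:7]2)cc1`

`COC(=O)N[C:2](/[CH:6]=[CH:9]\[CH:4]=[CH2:8])=[CH2:7]>>COC(=O)N[C:2]1=[CH:6][CH:9]=[CH:4][CH2:8][CH2:7]1`

Each of the two reactions drawn here, read from left to right, is a 6 pi electrocyclic ring closure.

The single change between the two structures is the group on C2: the phenoxy member carries a phenyl ring joined through oxygen, and the methoxycarbonylamino member carries a nitrogen bearing one hydrogen and a carbonyl with a methoxy group on it. Each molecule is an open chain of six carbons, running C7, C2, C6, C9, C4, C8, with three double bonds: C2-C7, C6-C9 and C4-C8. The middle one, C6-C9, is drawn cis, and the chain ends, C7 and C8, are methylene carbons. In both reactions C8-C7 forms and closes the ring. No bond breaks outright. The double bonds shift: C2-C7, C9-C6 and C8-C4 drop to single bonds, while C6-C2 and C4-C9 rise to double bonds. The changed group sits directly on C2, an atom of the reacting chain, next to C7, one of the two carbons joined by the new bond. Each product is a six-membered ring of C2, C6, C9, C4, C8 and C7, a cyclohexadiene with neighbouring methylene carbons at C7 and C8. The phenoxy or methoxycarbonylamino group stays on C2, now a ring carbon of the diene.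

Every barrier below is an electronic energy at B3LYP-D3(BJ)/def2-SVP; the energies in both media rest on the geometries optimised in the gas phase; which barrier is the lower is said only for gaps over 1.0 kcal/mol; a barrier means, for both members, the height above the reactant at its lowest located minimum.

In the gas phase the barrier is 26.9 kcal/mol for the phenoxy member and 24.8 kcal/mol for the methoxycarbonylamino member; between the two lies a gap of 2.1 kcal/mol, the methoxycarbonylamino member being the lower.

For the phenoxy member the barrier in a conductor-like polarizable continuum model of toluene is 26.8 kcal/mol, for the methoxycarbonylamino member it is 24.5 kcal/mol, a gap of 2.3 kcal/mol with the methoxycarbonylamino member as the lower.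

Set against the gas phase, the conductor-like model of toluene moves the phenoxy member's barrier by -0.1 kcal/mol and the methoxycarbonylamino member's by -0.3 kcal/mol; with its sign, as the methoxycarbonylamino member's barrier less the phenoxy member's, the gap reads -2.1 kcal/mol and then -2.3 kcal/mol: a move of 0.2 kcal/mol.

Over 108 counted pairs, made of 88 reactions of this class, the median size of a barrier's move is 0.1 kcal/mol, that of a gap's move 0.1 kcal/mol; 0.3 kcal/mol or less is the move of eight gaps in ten; among the 74 pairs with a called gap in the gas phase the order is the same in the conductor-like model of toluene for 70, the other way round for none and too close to call for 4; this pair is among those counted.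

With a further pair of the class in view, the gap in the conductor-like model of toluene is usually found within 0.3 kcal/mol of the gap in the gas phase; a barrier's own median move, 0.1 kcal/mol, does not exceed a gap's 0.1 kcal/mol; these numbers leave aside how near the continuum model comes to the truth.

Worked on this pair: a move of 0.2 kcal/mol, within the allowance of 0.3 kcal/mol; the order of the two holds, with the methoxycarbonylamino member the lower in the gas phase as in the conductor-like model of toluene.

How often such an estimate holds was counted on some computed cases of the class; for further cases it may hold less often.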